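The bonds to be made and broken are named by the labels of the reaction as drawn: `COC/[N:5]=[CH:2]/[N-:6][N+:1]#[C:3]C>>COC[n:5]1[c:3](C)[n:1][n:6][cH:2]1`. As drawn, from left to right, this step is a ring closure of an N-imidoyl nitrile imine to a 4H-1,2,4-triazole. C3-N5 is the one bond that forms, and none breaks. The reactant is an open chain: a methoxymethyl group stands on N5, N5 is double-bonded to C2, which bears one hydrogen, and C2 is bonded to N6. N6 carries the formal negative charge and is bonded to N1, which carries the formal positive charge and is triple-bonded to C3, the carbon that bears the methyl group. C2-N5 drops to a single bond, N6-C2 rises to a double bond, and C3-N1 drops to a double bond. The product is an uncharged five-membered ring of N5, C3, N1, N6 and C2. One level serves throughout, B3LYP-D3(BJ)/def2-SVP, and the energies are electronic; every structure stays as optimised in the gas phase; a solvent model changes the energy alone; as its zero a barrier has the reactant at its lowest located minimum. In the gas phase this step's barrier is 6.4 kcal/mol; in a conductor-like polarizable continuum model of acetonitrile it is 7.5 kcal/mol, and the shift is +1.1 kcal/mol. Across the 44 steps counted in this class, a median shift of +0.9 kcal/mol is found, and a span of +0.3 kcal/mol to +1.4 kcal/mol for eight of ten; this step is one of the counted; it lies within that span. When a further step of the class is taken up, the barrier in the conductor-like model of acetonitrile is estimated as the one in the gas phase plus 0.9 kcal/mol, plus or minus 0.6 kcal/mol, the farthest that the span runs from its median; that margin is on the change of medium alone; more than half of the median shift is margin here (0.6 kcal/mol of 0.9 kcal/mol): the direction carries to a further step, the size much less so. Carried out on this step, the rule gives 6.4 kcal/mol plus 0.9 kcal/mol, that is 7.3 kcal/mol; the barrier computed in the conductor-like model of acetonitrile is 7.5 kcal/mol, so that 0.2 kcal/mol lies between the two, inside the margin; without the 0.9 kcal/mol of the rule the gap is 1.1 kcal/mol.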